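Notes to self on the allyl aryl ether `C=CCOc1cccc(COC)c1`, with labels `COCc1c[c:10]([O:7][CH2:5][CH:1]=[CH2:3])[cH:4][cH:11][cH:6]1`. Reading the drawing: O7 sits on ring carbon C10 and carries the allyl chain C5, C1, C3, with the double bond at the chain's end between C1 and C3. C4 is the ring carbon next to C10 and carries a hydrogen; C11 and C6 continue round the ring from it. The methoxymethyl group hangs on a ring carbon on the other side of C10, away from C4, and takes no part in the bond changes.

The product is `[CH2:5]=[CH:1][CH2:3][C@@H:4]1[CH:11]=[CH:6]C(COC)=C[C:10]1=[O:7]`. To get there, C4-C3 forms and O7-C5 breaks. Within the chain, C1-C3 drops to a single bond and C5-C1 rises to a double bond. C10-O7 rises to a double bond, giving a ketone, and C4 ends up as a saturated carbon bearing the allyl group. At the saddle point six of the labelled atoms make up a ring, in a boat shape, and C11-C6 changes outside that ring.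

All stationary points were optimised at B3LYP-D3(BJ)/def2-SVP, and the other levels are single points on those structures. Convention for what comes next: energies are given in electronic energy at B3LYP-D3(BJ)/def2-SVP in the gas phase, unless something else is named, and a barrier is counted from the reactant at its lowest located minimum.

How high is the climb, and where does the product lie against the ether? The geometry's own level gives a 37.9 kcal/mol barrier in electronic energy above the reactant at its lowest located minimum at B3LYP-D3(BJ)/def2-SVP in the gas phase. For the overall change it returns a 9.6 kcal/mol reaction energy in electronic energy between the separate, relaxed molecules of the two sides at B3LYP-D3(BJ)/def2-SVP in the gas phase.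

What do the other levels say for this one saddle point? The next entry is a 47.0 kcal/mol barrier in electronic energy above the reactant at its lowest located minimum at M06-2X/6-31G(d)//B3LYP-D3(BJ)/def2-SVP in the gas phase. As a shift, going from B3LYP-D3(BJ)/def2-SVP to M06-2X/6-31G(d)//B3LYP-D3(BJ)/def2-SVP, in electronic energy in the gas phase, raises the barrier, counted from the reactant at its lowest located minimum, by 9.2 kcal/mol. Then comes a 39.8 kcal/mol barrier in electronic energy above the reactant at its lowest located minimum at PBE0-D3(BJ)/def2-TZVP//B3LYP-D3(BJ)/def2-SVP in the gas phase, and going from B3LYP-D3(BJ)/def2-SVP to PBE0-D3(BJ)/def2-TZVP//B3LYP-D3(BJ)/def2-SVP, in electronic energy in the gas phase, raises the barrier, counted from the reactant at its lowest located minimum, by 1.9 kcal/mol. Two basis sets remain for one functional. One of them yields a 42.9 kcal/mol barrier in electronic energy above the reactant at its lowest located minimum at ωB97X-D/6-311+G(d,p)//B3LYP-D3(BJ)/def2-SVP in the gas phase; here going from B3LYP-D3(BJ)/def2-SVP to ωB97X-D/6-311+G(d,p)//B3LYP-D3(BJ)/def2-SVP, in electronic energy in the gas phase, raises the barrier, counted from the reactant at its lowest located minimum, by 5.0 kcal/mol. With the other, going from B3LYP-D3(BJ)/def2-SVP to ωB97X-D/def2-TZVP//B3LYP-D3(BJ)/def2-SVP, in electronic energy in the gas phase, raises the barrier, counted from the reactant at its lowest located minimum, by 6.5 kcal/mol.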